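In `C[C:8]#[N+:4][N-:7][C:5](F)=[CH2:1]>>C[C:8]1=[N:4][N:7]=[C:5](F)[CH2:1]1`, the one bond to be made is C8-C1, and no bond has to be broken. As drawn, from left to right, this step is a 1,5-electrocyclisation of an N-vinyl nitrile imine. The reactant is an open chain with a formal positive charge on N4 and a formal negative charge on N7. C8 carries a methyl group and is triply bonded to N4. N7 is singly bonded to C5, and C5 carries a fluorine atom and is doubly bonded to the methylene end, C1. The product is a ring of five atoms, C8, N4, N7, C5 and C1, with no formal charges. In it, C8-N4 drops from a triple to a double bond, N7-C5 rises to a double bond, and C5-C1 drops to a single bond. C1, with its two hydrogens, is the one ring atom that carries no double bond, and it stands between C5 and C8. All energies are electronic energies in the gas phase; the two levels differ in how the energy is computed, not in the structures: the geometries are those of B3LYP-D3(BJ)/def2-SVP; a reaction energy is the difference between the reactant and the product, each at its lowest located minimum. For this step the calculation gives a reaction energy of -36.5 kcal/mol at B3LYP-D3(BJ)/def2-SVP and of -48.0 kcal/mol at ωB97M-V/def2-TZVP, a shift of -11.5 kcal/mol. For this class (133 counted steps), the median shift is -11.2 kcal/mol, with eight of ten between -12.4 kcal/mol and -10.3 kcal/mol; among those counted, this step lies inside that span. For a further step of this class, take 11.2 kcal/mol off its reaction energy at B3LYP-D3(BJ)/def2-SVP to estimate the one at ωB97M-V/def2-TZVP, usually to within 1.2 kcal/mol (how far that span reaches from its median); the margin is on the shift between the two levels alone, not on how accurate either level is. For this step the rule yields -36.5 kcal/mol less 11.2 kcal/mol, that is -47.7 kcal/mol; the calculation at ωB97M-V/def2-TZVP has -48.0 kcal/mol, 0.3 kcal/mol away, inside the margin.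

How often such an estimate holds was counted on some computed cases of the class; for further cases it may hold less often.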